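`N#CC[C@@H:3]1[CH:2]=[CH:6][CH2:7][N:9]=[N:5]1`

A cyanomethyl group and one hydrogen sit on C3 of the six-membered ring in `N#CC[C@@H:3]1[CH:2]=[CH:6][CH2:7][N:9]=[N:5]1`, and C3 is bonded to N5. C7, on the other side of the ring's nitrogen pair, carries two hydrogens and is bonded to N9. Between C3 and C7 lies the C2-C6 double bond. The step as drawn is `N#CC[C@@H:3]1[CH:2]=[CH:6][CH2:7][N:9]=[N:5]1>>N#CC/[CH:3]=[CH:2]\[CH:6]=[CH2:7].[N:9]#[N:5]`. As drawn, from left to right, this step is a retro-Diels-Alder loss of dinitrogen from a 3,6-dihydropyridazine to a diene. Two bonds break, C3-N5 and C7-N9, and N9-N5 rises to a triple bond in `N#N`. C2-C6 drops to a single bond, and C3-C2 and C6-C7 each rise to a double bond, which opens the ring to the chain `[CH2:7]=[CH:6]/[CH:2]=[CH:3]\CC#N`. C3, a stereocentre in `N#CC[C@@H:3]1[CH:2]=[CH:6][CH2:7][N:9]=[N:5]1`, is an alkene carbon in that chain, with the cyanomethyl group and C6 cis across C3-C2. No structure was relaxed in a solvent model: each such model acts on the gas-phase geometries as they are; each barrier stands above the reactant at its lowest located minimum; one level serves throughout, B3LYP-D3(BJ)/def2-SVP, and the energies are electronic. The barrier of this step is 15.3 kcal/mol in a conductor-like polarizable continuum model of acetonitrile, 16.0 kcal/mol in the SMD (solvation model based on density) continuum model of acetonitrile; that makes a shift of +0.7 kcal/mol. Looking at all 345 counted steps of this class, this change of model moves the barrier by +0.7 kcal/mol in the median; +0.5 kcal/mol to +0.9 kcal/mol covers eight of ten steps; this step, itself counted, lies within that span. For a further step that belongs to this class, its barrier in the conductor-like model of acetonitrile plus 0.7 kcal/mol stands for the one in the SMD model of acetonitrile; the margin that goes with the estimate is 0.2 kcal/mol, the span's greatest distance from the median; the margin is on the shift alone, not on how true either model is. Put to this step, the rule gives 15.3 kcal/mol plus 0.7 kcal/mol, or 16.0 kcal/mol: to the tenth the barrier computed in the SMD model of acetonitrile; with nothing added the gap would be 0.7 kcal/mol.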